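The question is how one water molecule carries a proton from the ring nitrogen to the oxygen on the neighbouring ring carbon in the step below, where the transition state lies, and how high the barrier is.

At the reactant end of the path, all bonds stand as drawn in `Cc1ccc[c:7](=[O:3])[nH:1]1` and `[OH2:9]`. The first partner is a six-membered ring that bears a methyl group. In this ring, H1 sits on the nitrogen N1, and O3 is double-bonded to C7, the ring carbon next to N1. In the second partner, the water molecule, O9 carries H9 and one further hydrogen.

The whole step as drawn is `Cc1ccc[c:7](=[O:3])[nH:1]1.[OH2:9]>>Cc1ccc[c:7]([OH:3])[n:1]1.[OH2:9]`. On the right of the arrow, the former H9 sits on O3 and N1 carries no hydrogen. The water molecule on the right holds the former H1 on O9, in place of H9. Two hydrogens therefore move in this step: H1 from N1 to O9, and H9 from O9 to O3. H1-N1 breaks and H1-O9 forms. O9-H9 breaks and O3-H9 forms. C7-O3 drops to a single bond.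

As drawn, from left to right, this step is a tautomerisation by a 1,3-proton shift over one relay molecule.

To follow the step, the path is told in energies and bond orders. The bond orders are of Wiberg's kind, in the IAO basis. Here the level is B3LYP-D3(BJ)/ma-def2-SVP (with p functions on hydrogen) in a conductor-like polarizable continuum model of water, energies are told in electronic energy and a barrier is measured from the complex of the two partners, save where something else is named; the geometries were optimised in that medium too.

The atoms to watch along the path are H1 and H9, the two hydrogens in motion. 27% of the way along the stretch of the path in which the bonds change, the electronic energy at B3LYP-D3(BJ)/ma-def2-SVP (with p functions on hydrogen) in a conductor-like polarizable continuum model of water lies 4.7 kcal/mol above the complex of the two partners; H1-O9 measures 1.61 Å (bond order 0.13), O3-H9 measures 1.53 Å (0.19), H1-N1 measures 1.04 Å (0.75), O9-H9 measures 1.01 Å (0.69).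

Where does the transition state lie? The transition state comes at 55% of the stretch of the path in which the bonds change.

How far have the four forming and breaking bonds come there? Early or late is judged here by the bond orders: on average the four forming and breaking bonds have come 57% of their way at the transition state (early under 40%, late over 60%), which makes it central; the place on the way, in per cent of the stretch, is a second measure.

How high is the barrier? The calculation gives a 15.5 kcal/mol barrier above the complex of the two partners, in electronic energy at B3LYP-D3(BJ)/ma-def2-SVP (with p functions on hydrogen) in a conductor-like polarizable continuum model of water. Next to it stands a 16.6 kcal/mol barrier above the complex of the two partners, in electronic energy at ωB97M-V/def2-TZVP//B3LYP-D3(BJ)/ma-def2-SVP (with p functions on hydrogen) in a conductor-like polarizable continuum model of water.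

Do the bonds change together or one after the other? Along the path O3-H9 and O9-H9 change together.

How far along the stretch do the two bonds of H9 make their change? O3-H9 has made half of its change by 46% of the stretch of the path in which the bonds change, and O9-H9 has made half of its change by 47% of that stretch.

And the two bonds of H1? H1-O9 has made half of its change by 58% of that stretch, and H1-N1 has made half of its change by 58% of that stretch.

Which bonds have come further at the transition state? At the transition state, O3-H9 is further along than H1-O9, and O9-H9 is further along than H1-N1 at the transition state.

The path goes on beyond the saddle point. The atoms to look at once more are H1 and H9, now on O9 and O3 as the drawing of the right side has them. 96% of the way along the stretch of the path in which the bonds change, the electronic energy at B3LYP-D3(BJ)/ma-def2-SVP (with p functions on hydrogen) in a conductor-like polarizable continuum model of water lies 6.9 kcal/mol above the complex of the two partners; H1-O9 measures 1.00 Å (bond order 0.69), O3-H9 measures 1.00 Å (0.71), H1-N1 measures 1.67 Å (0.18), O9-H9 measures 1.68 Å (0.15). For the step as a whole, the calculation puts a 6.1 kcal/mol reaction energy between the minima at the two ends of the path, in electronic energy at B3LYP-D3(BJ)/ma-def2-SVP (with p functions on hydrogen) in a conductor-like polarizable continuum model of water.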